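`CCOc1cc[c:4]([N+:1]#[C-:3])cc1`

C4-C3 forms and C4-N1 breaks in `CCOc1cc[c:4]([N+:1]#[C-:3])cc1>>CCOc1cc[c:4]([C:3]#[N:1])cc1`. The step drawn here, read from left to right, is a rearrangement of an isocyanide to a nitrile. On the left stands `[C-:3]#[N+:1][c:4]1ccc(OCC)cc1`, para-ethoxyphenyl isocyanide: a six-membered benzene ring carrying an ethoxy group on one carbon and, on the ring carbon across from it, the isocyano group. That second ring carbon is C4. In this molecule C4 is bonded to the nitrogen N1, and N1 is triple-bonded to C3. The drawing puts a formal plus charge on N1 and a formal minus charge on C3, and C3 has no partner besides N1. On the right stands `CCOc1cc[c:4]([C:3]#[N:1])cc1`, para-ethoxybenzonitrile, with the cyano group on C4. Here the new bond C4-C3 joins the ring carbon to the carbon of that group, C4-N1 is lost, and C3 is triple-bonded to N1, which has no partner besides C3. Neither of these two atoms carries a formal charge in this drawing. C4 passes from N1 to C3, its neighbour along the triple bond. Both levels are run on one set of geometries, from B3LYP-D3(BJ)/def2-SVP; all energies are electronic energies in the gas phase; by reaction energy is meant the difference between the reactant and the product, each at its lowest located minimum. The reaction energy of this step is -20.1 kcal/mol at B3LYP-D3(BJ)/def2-SVP, -20.7 kcal/mol at ωB97M-V/def2-TZVP, a shift of -0.6 kcal/mol. In this class, with 192 steps counted, the median shift is -0.5 kcal/mol and eight of ten fall between -0.6 kcal/mol and -0.3 kcal/mol; among those counted, this step lies at the lower end of that span. For a further step in this class, the reaction energy at ωB97M-V/def2-TZVP is estimated as the one at B3LYP-D3(BJ)/def2-SVP less 0.5 kcal/mol, allowing 0.2 kcal/mol, that span's farthest reach from its median; what the margin covers is the shift's spread among the counted steps, not the error of either level. For this step the rule yields -20.1 kcal/mol less 0.5 kcal/mol, that is -20.6 kcal/mol, against -20.7 kcal/mol at ωB97M-V/def2-TZVP; the difference, 0.1 kcal/mol, is inside the margin.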